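Look at what sits on the reacting atoms of the nitrile imine `Cl[C:4]#[N+:1][N-:6]c1ccccc1`: C4 carries a chlorine atom, N6 carries a phenyl group, and N1, the middle atom, carries no group at all. Its partner is the alkene `N#CC[CH:3]=[CH2:5]`, where C3 holds one hydrogen and a cyanomethyl group, and C5 is a methylene end. The cyano group stands two carbons away from C3, at the far end of that side chain. What do you get on the product side? One molecule, `N#CC[C@H:3]1[C:4](Cl)=[N:1][N:6](c2ccccc2)[CH2:5]1`.

The step drawn here, read from left to right, is a 1,3-dipolar cycloaddition of a nitrile imine to an alkene.

Now take the nitrile imine as drawn. What do you see in its three-atom chain? C4, N1 and N6, with a positive formal charge on N1 and a negative formal charge on N6. Which bonds are new on the product side? Two: C4-C3 forms and N6-C5 forms. Which end of the alkene meets which end of the chain? The carbon with the side chain, C3, meets the chlorine-bearing carbon, and the methylene end meets the phenyl-bearing nitrogen. Is any bond gone entirely? None is, but C3-C5 drops to a single bond. The carbon-nitrogen triple bond of the nitrile imine appears as a double bond in the product. Where are the formal charges now? The product is drawn with none. You are looking at a five-membered ring with two neighbouring nitrogen atoms. And C3? It is now a stereocentre, drawn in one configuration.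

In this class two molecules become one; a reaction energy here is the product side's energy less the reactant side's, taken between the separate, relaxed molecules of the two sides; geometries, harmonic frequencies and energies are all computed at B3LYP-D3(BJ)/def2-SVP in the gas phase. This step's reaction energy is -71.0 kcal/mol in electronic energy and -66.1 kcal/mol with zero-point energy: a correction of +4.9 kcal/mol. Joining two molecules into one turns part of their free motion into vibrations; each vibration holds zero-point energy even at absolute zero, and the product side carries more of that energy. Taking every class together, over 22,029 computed steps in which two molecules become one, none larger than 28 non-hydrogen atoms, the correction has a median of +4.5 kcal/mol, and four in five lie between +3.4 kcal/mol and +5.6 kcal/mol; so a step of no known class is estimated by its electronic reaction energy plus 4.5 kcal/mol, with 1.1 kcal/mol as the margin. That count is mostly of cycloadditions, though, and a whole class of any kind can lie outside its margin. Set apart as this class, 324 counted steps show a median correction of +5.7 kcal/mol, with +4.5 kcal/mol to +6.3 kcal/mol for four in five; the step told here stands inside that range. On a further step of the class the estimate of the reaction energy with zero-point energy is its electronic reaction energy plus 5.7 kcal/mol, give or take 1.2 kcal/mol, that range's farthest reach from its median; what the margin covers is the correction's spread, not the error of a reaction energy. Here the rule by the count of molecules yields -66.5 kcal/mol and the calculation -66.1 kcal/mol: a gap of 0.4 kcal/mol, inside that rule's margin of 1.1 kcal/mol. By the class's median, -71.0 kcal/mol plus 5.7 kcal/mol, the estimate for this step is -65.3 kcal/mol: a gap of 0.8 kcal/mol to the computed -66.1 kcal/mol, inside the class's margin of 1.2 kcal/mol; of the two the rule by the count of molecules lands nearer.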